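The forecaster saw the structures, the bonds that change, the level and the medium, and it saw no number from the calculation. Energies, lengths and charges stayed hidden from it. The reaction as drawn is `CCC[CH2:7][OH:4].C[C:3](CCC#N)=[O:5]>>CCC[CH:7]=[O:4].C[C@H:3](CCC#N)[OH:5]`. As drawn, from left to right, this step is an uncatalysed transfer of two hydrogens from an alcohol to a carbonyl group. As for the two molecules, partner A is `CCC[CH2:7][OH:4]`, which bears H4, C7, O4 and H7, and partner B is `C[C:3](=[O:5])CCC#N`, which bears C3 and O5.

Reading the structures, partner A is a chain of four carbons that ends in C7. That carbon carries O4 and two hydrogens, one of which is H7, and H4 sits on O4. In partner B, C3 carries the carbonyl oxygen O5, a methyl group and a chain of two methylenes that ends in the cyano group. Two bonds form, H7-C3 and H4-O5, and two break, H7-C7 and O4-H4. On the drawn product side, C7-O4 rises to a double bond and C3-O5 drops to a single bond.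

The forecaster pictured both hydrogens moving in one cyclic arrangement. The forecaster reasoned that a hydride shift between two carbons would be costly with no metal or acid to polarize the carbonyl. The forecaster judged the propyl and methyl groups to be ordinary alkyl groups that would do little. The cyano group should make C3 slightly more accepting of hydride, and that should take a small amount off the barrier. The forecaster judged that the symmetry of the cyclic transfer would keep the transition state central. The forecaster expected a clear stretch in H7-C7 at the transition state. The forecaster thought H4-O5 would already be short, since proton transfer between oxygens should run slightly ahead of the hydride shift. The forecaster concluded with a figure for the barrier and a figure for each of those two lengths.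

Now to the calculation, beginning with the geometry. From here on, charges are IAO charges and bond orders are Wiberg bond orders in the IAO basis, at B3LYP-D3(BJ)/def2-SVP. The saddle point has a single imaginary frequency of 1522i cm-1, and the path runs in one stage. Take the breaking bond on C7: the optimised structure has H7-C7 at 1.11 Å at the reactant end of the path and H7-C7 at 1.38 Å at the transition state. The forecast of 1.40 Å for H7-C7 proved 0.02 Å too long, which counts as a hit. On the oxygen side stand H4-O5 at 0.98 Å at the product end of the path and H4-O5 at 1.22 Å at the transition state. The forecast of 1.20 Å for H4-O5 proved 0.02 Å too short, which counts as a hit. Of the remaining pair, the saddle point has H7-C3 at 1.35 Å and O4-H4 at 1.16 Å.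

What happens to the two carbon-oxygen bonds at that point? The computed structure has C7-O4 with a bond order of 1.30 and C3-O5 with a bond order of 1.29.

How far have the four changing bonds come? H7-C7 has covered 52% of the way to its product bond order, and H7-C3 has covered 51% of the way to its product bond order. H7-C7 and H7-C3 are about equally far along at the transition state. O4-H4 has covered 46% of the way to its product bond order at the transition state, and H4-O5 has covered 46% of the way to its product bond order. H4-O5 and O4-H4 are about equally far along at the transition state. The forecast that proton transfer would run slightly ahead of the hydride shift does not hold: by bond order, it lags slightly behind. On average the four forming and breaking bonds stand at 49% of their change in bond order at the transition state. The blind forecast that the transition state would be central holds: this is a central transition state.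

How much charge crosses between the two molecules? Partner A has given up 0.23 e of charge at the transition state, and partner B has taken up 0.23 e of charge at the transition state. For the frontier orbitals of the pair, the gap from the HOMO of partner A to the LUMO of partner B at B3LYP-D3(BJ)/def2-SVP, 6.3 eV, is smaller than the gap from the HOMO of partner B to the LUMO of partner A at B3LYP-D3(BJ)/def2-SVP, 8.7 eV.

Then comes the cost of reaching this structure. What follows is electronic energy at ωB97M-V/def2-TZVP on geometries from B3LYP-D3(BJ)/def2-SVP in the gas phase, with each barrier counted from the separated molecules, wherever nothing else is named. Bending the two molecules into their saddle-point shapes has a price, and the electronic distortion energy of partner A at B3LYP-D3(BJ)/def2-SVP in the gas phase, 45.3 kcal/mol, is larger than that of partner B, 19.8 kcal/mol. The 45.3 kcal/mol of electronic energy to distort partner A, the 19.8 kcal/mol of electronic energy to distort partner B and the electronic interaction energy of -44.7 kcal/mol between them add up to the barrier of 20.4 kcal/mol in electronic energy above the separated molecules at B3LYP-D3(BJ)/def2-SVP in the gas phase. Across the whole step, the two sides are separated by a 1.6 kcal/mol reaction energy in electronic energy between the separate, relaxed molecules of the two sides at ωB97M-V/def2-TZVP//B3LYP-D3(BJ)/def2-SVP in the gas phase. For the climb itself, the calculation arrives at a barrier of 29.2 kcal/mol in electronic energy above the separated molecules at ωB97M-V/def2-TZVP//B3LYP-D3(BJ)/def2-SVP in the gas phase. The blind forecast of 35.0 kcal/mol for the barrier in electronic energy above the separated molecules at ωB97M-V/def2-TZVP//B3LYP-D3(BJ)/def2-SVP in the gas phase proved 5.8 kcal/mol too high.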